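What can be read off the drawing before any number is asked for? The reactant `C/[C:5](N)=[C:2](/N)[C:7](N)=[CH2:8]` is a chain of four reacting carbons, C5, C2, C7 and C8. C5 bears a methyl group and an amino group, C2 and C7 bear an amino group each, and C8 is a plain methylene end. The product `C[C@:5]1(N)[CH2:8][C:7](N)=[C:2]1N` is a ring of four atoms. C5-C8 forms as the ring bond. C2-C5 drops to a single bond. C2-C7 rises to a double bond. C7-C8 drops to a single bond. In the product C5 holds four different neighbours and is drawn as a stereocentre.

What would one expect from that alone? The forecaster reasoned that a small ring is built here from an open conjugated chain, and that the closure should therefore cost energy. It reasoned that the barrier to closing should equal the barrier to opening the ring plus that cost. The forecaster thought that the amino groups and the methyl group would trim this figure somewhat. The forecaster argued that a step which costs energy should have a transition state close to the product in shape, so it expected a late one. It also expected the new bond and the shifts in the chain to pass through one saddle, so that the path would run in a single stage.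

What has to be fixed before any value can be trusted? The conventions come next: energies are given in electronic energy at B3LYP-D3(BJ)/def2-SVP in the gas phase, unless something else is named, and a barrier is counted from the minimum at the reactant end of the path. On the bonds, by bond order is meant the Wiberg bond order in the IAO basis, by charge the IAO charge.

Where do C5 and C8 stand near the start of the stretch, and what has been paid there? The calculation gives that at 25% of the stretch of the path in which the bonds change the electronic energy at B3LYP-D3(BJ)/def2-SVP in the gas phase is 23.9 kcal/mol above the minimum at the reactant end of the path, with C5-C8 at 2.57 Å (bond order 0.15).

Where is the top? According to the calculation, the transition state lies at 58% of the stretch of the path in which the bonds change. How high is it? The calculation gives a 33.7 kcal/mol barrier in electronic energy above the minimum at the reactant end of the path at B3LYP-D3(BJ)/def2-SVP in the gas phase. Does a second method on the same geometry say something else? It gives a 35.2 kcal/mol barrier in electronic energy above the minimum at the reactant end of the path at ωB97M-V/def2-TZVP//B3LYP-D3(BJ)/def2-SVP in the gas phase. On the height, the blind forecast of 38.0 kcal/mol for the barrier in electronic energy above the minimum at the reactant end of the path at B3LYP-D3(BJ)/def2-SVP in the gas phase came out 4.3 kcal/mol too high.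

How far has the ring bond come by then? By the calculated bond orders, C5-C8 reaches half of its change at 59% of the stretch of the path in which the bonds change. On the place of the saddle, the blind forecast that the transition state would be late does not hold: judged by how far the bond changes have come, the transition state is central.

What remains to be looked at beyond the top is the distance between C5 and C8 and the energy that goes with it. The calculation gives that at 76% of the stretch of the path in which the bonds change the electronic energy at B3LYP-D3(BJ)/def2-SVP in the gas phase is 29.7 kcal/mol above the minimum at the reactant end of the path, with C5-C8 at 1.94 Å (bond order 0.71).

Is there any second event hidden along the way? On the shape of the path, the blind forecast that the path would run in one stage holds: the path has a single stage.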